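`CC(=O)Oc1cccc[c:7]1[C:9](=O)[N:8]=[N+:2]=[N-:6]`

Study notes, straight from the drawing: one benzene ring with two neighbouring substituents. Ring carbon C7 carries the acyl azide, and the ring carbon next to it carries the acetate ester through its single-bonded oxygen. The step as drawn is `CC(=O)Oc1cccc[c:7]1[C:9](=O)[N:8]=[N+:2]=[N-:6]>>CC(=O)Oc1cccc[c:7]1[N:8]=[C:9]=O.[N:2]#[N:6]`. The step drawn here, read from left to right, is a Curtius rearrangement.

The left side is one molecule, the acyl azide `CC(=O)Oc1cccc[c:7]1[C:9](=O)[N:8]=[N+:2]=[N-:6]`. C9 is its carbonyl carbon, bonded to C7, double-bonded to its oxygen and single-bonded to N8. The azide chain runs N8, N2, N6, with a double bond at each link, a formal plus on N2 and a formal minus on N6. The right side is two molecules. One is the aryl isocyanate `CC(=O)Oc1cccc[c:7]1[N:8]=[C:9]=O`, with N8 on the ring, one double bond from N8 to C9 and another from C9 to its oxygen. The other is dinitrogen `[N:2]#[N:6]`, made of N2 and N6, with a triple bond between them and no formal charges.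

Bond by bond: C7-C9 breaks and C7-N8 forms, so C7 passes from C9 to N8. N8-N2 breaks, which cuts the azide chain in two. C9-N8 rises to a double bond. N2-N6 is double on the left and triple on the right. C9 has three neighbours on the left and two on the right. N8 has two neighbours on each side, but a different pair: C9 and N2 on the left, C7 and C9 on the right.

The comparison is of electronic energies in the gas phase; a reaction energy is the difference between the separate, relaxed molecules of the two sides; the geometries come from B3LYP-D3(BJ)/def2-SVP and stay the same at both levels. For this step the calculation gives a reaction energy of -49.8 kcal/mol at B3LYP/def2-SVP and of -46.5 kcal/mol at B3LYP-D3(BJ)/def2-SVP: the reaction energy shifts by +3.3 kcal/mol. In this class, with 224 steps counted, the shift has a median of +3.2 kcal/mol, eight of ten from +2.4 kcal/mol to +3.8 kcal/mol; among those counted, this step lies inside that span. As to a further step of the class, the class's rule gives that step's reaction energy at B3LYP-D3(BJ)/def2-SVP as the one at B3LYP/def2-SVP plus 3.2 kcal/mol, allowing 0.8 kcal/mol, that span's farthest reach from its median; such a margin covers the move from one level to the other and says nothing of the error left at the second. For this step the rule yields -49.8 kcal/mol plus 3.2 kcal/mol, that is -46.6 kcal/mol; the value computed at B3LYP-D3(BJ)/def2-SVP is -46.5 kcal/mol; the difference, 0.1 kcal/mol, is inside the margin. With the geometries unchanged, a better level, ωB97M-V/def2-TZVP, gives this step a reaction energy of -55.2 kcal/mol.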